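What is the barrier of the step `[O-][N+:8]([O-])=[C:3]1CCCC1.CCC[CH:7]=[O:2]>>CCC[C@@H:7]([C:3]1([N+:8](=O)[O-])CCCC1)[O-:2]`, given that one saddle point can be quoted as several numbers?

C3-C7 is the bond to be made, and no bond has to be broken outright. C3-N8 drops to a single bond, and one of the bonds from N8 to oxygen rises to a double bond. C7-O2 drops to a single bond. On the left, C3 is a member of a five-membered carbon ring and is doubly bonded to N8, which bears two oxygens; C7 is the aldehyde carbon at the end of a propyl chain. On the right, C3 carries N8, C7 and two ring carbons, C7 carries O2, a hydrogen and the chain, and O2 bears a formal negative charge. The ring and the propyl chain are drawn alike on both sides. The step drawn here, read from left to right, is an addition of a nitronate to an aldehyde, the carbon-carbon step of the Henry reaction.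

Three questions are open. How high does the saddle point stand, and above which starting point? How far does that number move from one level of theory to another on the same structures? How far does it move with the medium?

Throughout, energies are given in electronic energy at ωB97M-V/def2-TZVP//B3LYP-D3(BJ)/ma-def2-SVP (with p functions on hydrogen) in a conductor-like polarizable continuum model of dimethyl sulfoxide and a barrier is counted from the separated molecules, unless something else is named; the geometries were optimised in that medium too. The step has a barrier of 4.7 kcal/mol above the separated molecules, in electronic energy at ωB97M-V/def2-TZVP//B3LYP-D3(BJ)/ma-def2-SVP (with p functions on hydrogen) in a conductor-like polarizable continuum model of dimethyl sulfoxide.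

The two partners also form a complex, the minimum at the reactant end of the path, and that minimum is a starting point of its own. Taken from it, the same saddle point carries a barrier of 10.8 kcal/mol above the complex of the two partners, in electronic energy at ωB97M-V/def2-TZVP//B3LYP-D3(BJ)/ma-def2-SVP (with p functions on hydrogen) in a conductor-like polarizable continuum model of dimethyl sulfoxide.

How far apart do the two zeros lie on the level that produced the geometries? Counted from the complex of the two partners the barrier in electronic energy at B3LYP-D3(BJ)/ma-def2-SVP (with p functions on hydrogen) in a conductor-like polarizable continuum model of dimethyl sulfoxide is 5.3 kcal/mol higher than counted from the separated molecules. Keep basis-set superposition in mind: with a double-zeta basis, partners that sit close use each other's basis functions, so the complex and the saddle point both come out a few kcal/mol too low relative to the separated molecules.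

The second question now comes up: what does each level make of this saddle point? Level after level on the same structures (the saddle point and the minima on both sides, from B3LYP-D3(BJ)/ma-def2-SVP (with p functions on hydrogen)), the barrier in electronic energy above the separated molecules in a conductor-like polarizable continuum model of dimethyl sulfoxide reads 5.3 kcal/mol at B3LYP-D3(BJ)/ma-def2-SVP (with p functions on hydrogen), 5.6 kcal/mol at M06-2X/def2-TZVP, 2.1 kcal/mol at PBE0-D3(BJ)/def2-TZVP, 6.1 kcal/mol at ωB97X-D/def2-TZVP and 4.7 kcal/mol at ωB97M-V/def2-TZVP.

The medium comes last, and the calculation takes three continua in turn. For the first, the barrier, counted from the separated molecules, rises by 15.9 kcal/mol on the way from the gas phase into a conductor-like polarizable continuum model of dichloromethane, at B3LYP-D3(BJ)/ma-def2-SVP (with p functions on hydrogen), both on the geometries optimised in a conductor-like polarizable continuum model of dimethyl sulfoxide, in electronic energy. For the second, the barrier, counted from the separated molecules, rises by 18.0 kcal/mol on the way from the gas phase into a conductor-like polarizable continuum model of dimethyl sulfoxide, at B3LYP-D3(BJ)/ma-def2-SVP (with p functions on hydrogen), both on the geometries optimised in a conductor-like polarizable continuum model of dimethyl sulfoxide, in electronic energy. For the third, the barrier, counted from the separated molecules, rises by 18.2 kcal/mol on the way from the gas phase into a conductor-like polarizable continuum model of water, at B3LYP-D3(BJ)/ma-def2-SVP (with p functions on hydrogen), both on the geometries optimised in a conductor-like polarizable continuum model of dimethyl sulfoxide, in electronic energy.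

Where does the step lead once C3-C7 stands, and what separates the two ends of the path? The path has a reaction energy that comes to 6.2 kcal/mol between the minima at the two ends of the path, in electronic energy at ωB97M-V/def2-TZVP//B3LYP-D3(BJ)/ma-def2-SVP (with p functions on hydrogen) in a conductor-like polarizable continuum model of dimethyl sulfoxide. It also has a reaction energy that comes to 9.1 kcal/mol between the minima at the two ends of the path, in electronic energy at B3LYP-D3(BJ)/ma-def2-SVP (with p functions on hydrogen) in a conductor-like polarizable continuum model of dimethyl sulfoxide.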